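`CC(=O)OC[C:2](=[C:1]=[O:4])[C:9](C)=[O:3].C[C:5]#[C:10]C`

Take the bonds to be made, O3-C5 and C1-C10, straight from the drawing: `CC(=O)OC[C:2](=[C:1]=[O:4])[C:9](C)=[O:3].C[C:5]#[C:10]C>>CC(=O)OC[c:2]1[c:1](=[O:4])[c:10](C)[c:5](C)[o:3][c:9]1C`. The step drawn here, read from left to right, is a [4+2] cycloaddition of an alpha-oxoketene with an alkyne to a 4H-pyran-4-one.

What is each molecule? One reactant, `CC(=O)OC[C:2](=[C:1]=[O:4])[C:9](C)=[O:3]`, carries a ketene unit: C2 is doubly bonded to C1, and C1 is doubly bonded to O4. Besides that, C2 bears two groups. One is an acetyl group attached through C9, whose carbonyl oxygen is O3 and which has a methyl group on C9. The other is a methylene group that links C2 to the oxygen of an acetate ester. The other reactant, `C[C:5]#[C:10]C`, is a symmetric alkyne: a triple bond joins C5 and C10, and each of these carbons bears one methyl group.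

Which atom finds which partner? O3 of the acetyl group bonds to C5, and C1 of the ketene unit bonds to C10. Two bonds form, and none breaks.

And the bonds already there? O3-C9 drops to a single bond, while C9-C2 rises to a double bond. C2-C1 drops to a single bond, and C5-C10 drops to a double bond.

What is new in the product, `CC(=O)OC[c:2]1[c:9](C)[o:3][c:5](C)[c:10](C)[c:1]1=[O:4]`? You now have a six-membered ring, in which O3 is the ring oxygen, between C9 and C5. C1 is the ring's carbonyl carbon and carries O4. C2 keeps the methylene group with its ester, while C9, C5 and C10 each carry a methyl group.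

Geometries from B3LYP-D3(BJ)/def2-SVP; on them electronic energies in the gas phase, barriers from the separated molecules. This step's barrier is 14.6 kcal/mol at B3LYP-D3(BJ)/def2-SVP and 19.3 kcal/mol at B3LYP-D3(BJ)/def2-TZVP: it moves by +4.7 kcal/mol. That move has a median of +3.4 kcal/mol in its class (47 steps computed alike) and runs from +2.9 kcal/mol to +4.1 kcal/mol in eight of ten: this step lies over the upper end of that span. A next step of this class computed alike: its barrier at B3LYP-D3(BJ)/def2-SVP plus the class's median, give or take 0.7 kcal/mol, is what to expect at B3LYP-D3(BJ)/def2-TZVP: it held in eight of ten or more of these steps. For this step the sum did not come within the allowance: 18.0 kcal/mol, 1.3 kcal/mol from its barrier at B3LYP-D3(BJ)/def2-TZVP.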